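At the reactant end of the path, before any bond has started to change, the molecule is the allylic cyanate `Fc1ccc([C@H:2]([CH:4]=[CH2:7])[O:3][C:8]#[N:6])cc1`. The other end of the path is the isocyanate `Fc1ccc(/[CH:2]=[CH:4]/[CH2:7][N:6]=[C:8]=[O:3])cc1`. As drawn, from left to right, this step is a [3,3]-sigmatropic rearrangement of an allylic cyanate or thiocyanate to an isocyanate or isothiocyanate. In the reactant, C2 is a stereocentre with four different substituents: one hydrogen, a para-fluorophenyl group, the vinyl group made up of C4 and C7, and the cyanate group attached through O3. The oxygen O3 links C2 to C8, and C8 is triply bound to the terminal nitrogen N6. The vinyl carbon C4 bears one hydrogen, and C7 is a methylene end with two hydrogens. Both structures are neutral, with no formal charge at any atom. Reading the two structures atom by atom gives the changes. The bond N6-C7 forms, joining the terminal nitrogen to the methylene end. The bond O3-C2 breaks, releasing the benzylic carbon from oxygen. Four further bonds change their order in the same step: C8-O3 rises to a double bond, C2-C4 rises to a double bond, N6-C8 drops from a triple to a double bond, and C4-C7 drops to a single bond. The allyl unit of C2, C4 and C7 is thus attached through oxygen at C2 in the reactant and through nitrogen at C7 in the product. In the product, N6 is bound to C7 and C8, C8 is doubly bound to both N6 and O3, and O3 is terminal. The atom C2 is a stereocentre in the reactant and an alkene carbon in the product, still holding its hydrogen and the para-fluorophenyl group, and that group stands trans to C7 across the alkene as drawn. The fluorine sits on the ring carbon para to the one bound to C2, outside the reacting atoms. Of the reacting atoms, C2 alone carries a carbon substituent; C4 and C7 carry hydrogens, and O3, C8 and N6 carry nothing beyond their reacting neighbours. At the saddle point, the reacting atoms C2, O3, C8, N6, C7 and C4 form a ring of six atoms. A bond's progress is the share made of its change in Wiberg bond order from end to end of the path; the energies, electronic, in the gas phase, at B3LYP-D3(BJ)/def2-SVP, count from the minimum at the reactant end of the path. The step has a barrier of 8.8 kcal/mol and a reaction energy of -34.7 kcal/mol. The saddle point has N6-C7 at 2.70 Å (bond order 0.10) and O3-C2 at 1.99 Å (bond order 0.36). 33%: so far, on the mean, the two forming and breaking bonds have come at the saddle point; over 162 steps of the class, computed alike, the median is 38%, and the middle eight tenths run from 34% to 41%: this step lies at the lower edge of that span, within a point of its end. These steps split at their median reaction energy, -29.8 kcal/mol: the more downhill half has its saddle points at a median of 36%, the other half at 40%: in this class the bonds have come less far at the saddle points of the more downhill steps; this step is of the more downhill half. Beside two other classes computed alike, from the most downhill on, each with its median reaction energy and the median of how far the bonds have come at its saddle points: a 1,3-dipolar cycloaddition of a sulfine (a thiocarbonyl oxide) to an alkyne, 405 steps: -57.5 kcal/mol, 30%; this step's class, 162 steps: -29.8 kcal/mol, 38%; a [2+2] cycloreversion of a beta-lactam to an alkene and an isocyanate, 34 steps: +13.8 kcal/mol, 66%. Eight of ten or more of the steps of this step's class keep within 4 points of its median; allow for as much on a next step of the class; less far the more downhill that next step is. For steps of this kind the more reliable ωB97M-V/def2-TZVP puts the reaction energy about 6 kcal/mol higher than B3LYP-D3(BJ)/def2-SVP does, which would make it about -29 kcal/mol for this step. For steps of this kind ωB97M-V/def2-TZVP puts the barrier about 6 kcal/mol higher than B3LYP-D3(BJ)/def2-SVP does, which would make it about 15 kcal/mol for this step. At ωB97M-V/def2-TZVP the median reaction energy for this step's class would be about -24 kcal/mol in place of -29.8 kcal/mol. At ωB97M-V/def2-TZVP the median reaction energy for the 1,3-dipolar cycloaddition of a sulfine to an alkyne would be about -50 kcal/mol in place of -57.5 kcal/mol.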